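The bonds to make and break stand in `C1CC12[CH:7]=[CH:9][CH:4]=[CH:8]2.C1CC1[CH:1]=[S:5]>>C1CC1[C@H:1]1[C@@H:7]2C3(CC3)[C@@H:8]([CH:4]=[CH:9]2)[S:5]1`: C7-C1 and C8-S5 form, C7-C9, C4-C8 and C1-S5 each drop to a single bond, and C9-C4 rises to a double bond. The step drawn here, read from left to right, is a hetero-Diels-Alder reaction of a diene with a thiocarbonyl compound. The diene `[CH:9]1=[CH:7]C2([CH:8]=[CH:4]1)CC2` is a cyclopentadiene whose one saturated ring carbon is also a member of a cyclopropane ring, a spiro centre. Its four labelled carbons run C7, C9, C4, C8, each with one hydrogen, and the spiro carbon joins the two ends, C7 and C8. The thiocarbonyl partner `[S:5]=[CH:1]C1CC1` is a thioaldehyde: C1 carries one hydrogen and a cyclopropyl group and is double-bonded to S5, which has no other substituent. Each end of the diene meets a different atom: C7 meets the carbon C1, and C8 meets the sulfur S5. In the product `[CH:9]1=[CH:4][C@H:8]2[S:5][C@@H:1](C3CC3)[C@@H:7]1C21CC1` the skeleton is bicyclic, with the spiro carbon as the one-atom bridge between C7 and C8. C1 now bears S5, C7, the cyclopropyl group and its hydrogen, and S5 links C1 and C8. At the transition state the reacting atoms form a ring of six atoms, and the structure is endo with respect to the cyclopropyl group. Barriers from the separated molecules, in electronic energy, in the gas phase, on geometries optimised at B3LYP-D3(BJ)/def2-SVP. Between M06-2X/def2-TZVP and ωB97M-V/def2-TZVP this step's barrier moves by -0.5 kcal/mol: from 9.1 kcal/mol to 8.6 kcal/mol. The 148 steps of its class computed alike show +0.6 kcal/mol in the median for that change, eight of ten between -0.5 kcal/mol and +1.2 kcal/mol: this step lies at the lower edge of that span. The median move of the class, +0.6 kcal/mol, falls short of the allowance in size, so the allowance weighs more; for a next step computed alike expect the barrier at ωB97M-V/def2-TZVP within 1.1 kcal/mol of its barrier at M06-2X/def2-TZVP plus the class's median: it held in eight of ten or more of these steps. Left as it stands, this step's 9.1 kcal/mol at M06-2X/def2-TZVP lies 0.5 kcal/mol from its barrier at ωB97M-V/def2-TZVP; the class's median added gives a sum of 9.7 kcal/mol, 1.1 kcal/mol away: within the allowance; for this one step adding the median widens the miss. This step is not among the 148 steps counted.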